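Look at the reacting atoms as drawn, and ask what each of them carries: `c1cncc([N+:8]([CH-:3][CH:4]=[CH2:7])=[CH2:6])c1>>c1cncc([N:8]2[CH:3]=[CH:4][CH2:7][CH2:6]2)c1`. As drawn, from left to right, this step is a 1,5-electrocyclisation of a C-vinyl azomethine ylide.

You can read a good deal straight off the reactant, `[CH2:7]=[CH:4][CH-:3][N+:8](=[CH2:6])c1cccnc1`. Begin at N8, which bears the formal positive charge and has three neighbours: C3, C6 and a pyridine ring. How is that ring attached? Through a ring carbon, with one carbon between the point of attachment and the ring nitrogen. None of its atoms carries a label, and you will find it drawn the same on both sides.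

Now take the two carbon arms on N8. C6 is a bare methylene end, joined to N8 by a double bond, with two hydrogens and no other group. C3 bears the formal negative charge and one hydrogen, and it carries the vinyl group. In that group C4 has one hydrogen, and C7 is a second methylene end, with the double bond C4-C7 between them. So you have a chain of five atoms, C6, N8, C3, C4 and C7, with a methylene end at each terminus.

Which bonds change? C6-C7 forms, and it is the one new bond of the step; no bond breaks. N8-C6 drops to a single bond. C4-C7 drops to a single bond. C3-C4 rises to a double bond.

What is new in the product, `[CH:4]1=[CH:3][N:8](c2cccnc2)[CH2:6][CH2:7]1`? You now have a five-membered ring of N8, C3, C4, C7 and C6, closed by the new bond. Both formal charges are gone, and N8 is a neutral ring nitrogen that still bears the pyridine ring.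

Geometries from B3LYP-D3(BJ)/def2-SVP; on them electronic energies in the gas phase, barriers from the reactant at its lowest located minimum. This step's barrier reads 8.7 kcal/mol at B3LYP-D3(BJ)/def2-SVP and 7.3 kcal/mol at ωB97M-V/def2-TZVP, a move by -1.4 kcal/mol. The 49 steps of its class computed alike show -1.6 kcal/mol in the median for that change, eight of ten between -1.9 kcal/mol and -0.7 kcal/mol: this step lies inside that span. For a next step of this class computed alike: add the class's median to the barrier at B3LYP-D3(BJ)/def2-SVP and allow for 0.9 kcal/mol: in eight of ten or more of these steps the sum lay that near the barrier at ωB97M-V/def2-TZVP. This step's own sum, 7.1 kcal/mol, misses its barrier at ωB97M-V/def2-TZVP by 0.2 kcal/mol: within the allowance; taken as it is, the barrier at B3LYP-D3(BJ)/def2-SVP misses that at ωB97M-V/def2-TZVP by 1.4 kcal/mol; this step is itself among the 49 steps counted.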